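`C[C:8](=[O:9])[N:7](C)[CH:5]=O`

Both reactants carry an acetyl group and a formyl group on one nitrogen, N7. In `C[C:8](=[O:9])[N:7](C)[CH:5]=O` the third group on N7 is a methyl; in `C[C:8](=[O:9])[NH:7][CH:5]=O` it is a hydrogen. The formyl carbon C5 moves from nitrogen to the acetyl oxygen: C5-O9 forms and N7-C5 breaks. In the drawn structures N7-C8 rises to a double bond and C8-O9 drops to a single bond. The reacting atoms N7, C8, O9 and C5 make a ring of four atoms at the transition state. The products are `C/[N:7]=[C:8](\C)[O:9][CH:5]=O` and `[H]/[N:7]=[C:8](\C)[O:9][CH:5]=O`. The varied group itself keeps its bond to N7, an atom that gives up one bond in the step.

From the structures alone, the forecaster reasoned that a hydrogen on nitrogen would let both acyl groups stay conjugated with the nitrogen lone pair. It reasoned that a methyl group would push one carbonyl out of conjugation and leave that reactant less stabilized. Breaking the bond from nitrogen to the formyl carbon should then cost less for the methyl member. The forecaster argued that the electron-releasing methyl would also support the developing imine nitrogen at the transition state. It thought that a methyl outside the ring would add a small opposing penalty, so the gap was expected to stay small.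

The energies need a convention: unless something else is named, an energy here is an electronic energy at ωB97M-V/def2-TZVP on geometries from B3LYP-D3(BJ)/def2-SVP in the gas phase, and a barrier is counted from the minimum at the reactant end of the path. On the order of the two barriers, the blind forecast that the methyl member would have the lower barrier holds: the barrier in electronic energy above the minimum at the reactant end of the path at ωB97M-V/def2-TZVP//B3LYP-D3(BJ)/def2-SVP in the gas phase for the methyl member, 39.9 kcal/mol, is lower than that for the hydrogen member, 41.0 kcal/mol. For the step from one member to the other, the calculation gives that the barrier in electronic energy above the minimum at the reactant end of the path at ωB97M-V/def2-TZVP//B3LYP-D3(BJ)/def2-SVP in the gas phase of the methyl member lies 1.1 kcal/mol below that of the hydrogen member. On the size of this difference, the blind forecast of 2.0 kcal/mol for the gap by which the methyl member would lie below the other, both barriers taken in electronic energy above the minimum at the reactant end of the path at ωB97M-V/def2-TZVP//B3LYP-D3(BJ)/def2-SVP in the gas phase, came out 0.9 kcal/mol too large, which counts as a hit.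

The transition states come next, and bond orders are Wiberg bond orders in the IAO basis, at B3LYP-D3(BJ)/def2-SVP. The breaking bond sits on the varied atom and is the natural one to ask about; the calculation finds that the two members are about the same in the N7-C5 distance, the mean share of their change in bond order that the two forming and breaking bonds have made and the synchronicity, all at the transition state. For the forming bond, C5-O9 at the transition state of the methyl member, 1.68 Å, is shorter than O9-C5 at the transition state of the hydrogen member, 1.73 Å. On the place of the saddle point along the path, the transition state is central in both members. At the product end of the step, the reaction energy in electronic energy between the minima at the two ends of the path at ωB97M-V/def2-TZVP//B3LYP-D3(BJ)/def2-SVP in the gas phase for the methyl member, 19.8 kcal/mol, is higher than that for the hydrogen member, 17.8 kcal/mol.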